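The starting structure `COC[C@:8]1(C)[CH2:1][C:6](=O)[O:4]1` holds a four-membered ring of three carbons and one oxygen. C8 carries a methyl group and a methoxymethyl group, and it is bonded to the ring oxygen O4 and to the methylene carbon C1. C6 is the carbonyl carbon, set between C1 and O4, so the ring contains an ester group. Each of the four ring bonds is a single bond as drawn, and the ring can be cut along either pair of opposite bonds.

One path is the loss of a ketene, `COC[C@:8]1(C)[CH2:1][C:6](=O)[O:4]1>>COC[C:8](C)=[O:4].O=[C:6]=[CH2:1]`. Here C1-C8 and O4-C6 break, C1-C6 rises to a double bond in the ketene, and C8-O4 rises to a double bond in the ketone left behind. The other path is the loss of carbon dioxide, `COC[C@:8]1(C)[CH2:1][C:6](=O)[O:4]1>>COC[C:8](C)=[CH2:1].O=[C:6]=[O:4]`. Here C1-C6 and C8-O4 break, C1-C8 rises to a double bond in the remaining alkene, and O4-C6 rises to a double bond in carbon dioxide. Both paths start from the same four ring bonds, and they differ in which opposite pair is lost.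

The forecaster reasoned that carbon dioxide would be the most stable small molecule to be cut out of this ring. It thought that ketene would be a less rewarding fragment and that its pull on the transition state would be weaker. The forecaster argued that stretching C8-O4 would develop positive charge at a tertiary center and place negative charge on an oxygen. It reasoned that the ketene route would have to break a strong carbon-carbon bond at the quaternary C8 and would place negative charge on a methylene carbon. The forecaster judged that the ether oxygen could give weak help to the developing cation on the carbon dioxide path alone. The forecaster expected that the loss of carbon dioxide would have the lower barrier, and it judged how wide the gap between the barriers would be.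

What follows is electronic energy at ωB97M-V/def2-TZVP on geometries from B3LYP-D3(BJ)/def2-SVP in the gas phase wherever nothing else is named, with each barrier counted from the reactant at its lowest located minimum. On the pair of barriers, the blind forecast that the loss of carbon dioxide path would have the lower barrier holds: the barrier in electronic energy above the reactant at its lowest located minimum at ωB97M-V/def2-TZVP//B3LYP-D3(BJ)/def2-SVP in the gas phase on the loss of a ketene path, 56.8 kcal/mol, is higher than that on the loss of carbon dioxide path, 38.7 kcal/mol. The blind forecast of 15.0 kcal/mol for the gap by which the loss of carbon dioxide path would lie below the other, both barriers taken in electronic energy above the reactant at its lowest located minimum at ωB97M-V/def2-TZVP//B3LYP-D3(BJ)/def2-SVP in the gas phase, came out 3.1 kcal/mol too small. The loss of carbon dioxide path is favoured over the loss of a ketene path, of the paths computed. Stated as one difference, the barrier in electronic energy above the reactant at its lowest located minimum at ωB97M-V/def2-TZVP//B3LYP-D3(BJ)/def2-SVP in the gas phase of the loss of a ketene path lies 18.1 kcal/mol above that of the loss of carbon dioxide path.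

The products come next: the reaction energy in electronic energy between the separate, relaxed molecules of the two sides at ωB97M-V/def2-TZVP//B3LYP-D3(BJ)/def2-SVP in the gas phase on the loss of a ketene path, 30.1 kcal/mol, is higher than that on the loss of carbon dioxide path, -4.8 kcal/mol.

Inside the transition states the question concerns the two breaking bonds of each path, and bond orders are Wiberg bond orders in the IAO basis, at B3LYP-D3(BJ)/def2-SVP. C1-C8 has covered 68% of the way to its product bond order at the transition state of the loss of a ketene path, and O4-C6 has covered 49% of the way to its product bond order. C1-C6 has covered 36% of the way to its product bond order at the transition state of the loss of carbon dioxide path, and C8-O4 has covered 82% of the way to its product bond order. In this pair, C8-O4 is further along than C1-C6 at the transition state of the loss of carbon dioxide path. Over both breaking bonds, the mean share of their change in bond order that the two breaking bonds have made at the transition state of the loss of carbon dioxide path, 59%, and that at the transition state of the loss of a ketene path, 58%, are about the same. For position along the path, the transition state is central in both paths. How evenly the breaking bonds move is the remaining contrast: the synchronicity at the transition state of the loss of carbon dioxide path, 0.61, is smaller than that at the transition state of the loss of a ketene path, 0.84.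

The barriers also have a second pair of values: the barrier in electronic energy above the reactant at its lowest located minimum at B3LYP-D3(BJ)/def2-SVP in the gas phase on the loss of a ketene path, 52.9 kcal/mol, is higher than that on the loss of carbon dioxide path, 33.8 kcal/mol.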